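`CC[N+:7](=[CH2:9])[O-:6].CO/[CH:2]=[CH:5]/C`

How high is the barrier of this step, and how can one saddle point carry so many different numbers?

Two bonds have to be made, C9-C5 and O6-C2, in `CC[N+:7](=[CH2:9])[O-:6].CO/[CH:2]=[CH:5]/C>>CC[N:7]1[CH2:9][C@@H:5](C)[C@H:2](OC)[O:6]1`. Along the way C9-N7 drops to a single bond, and C5-C2 drops to a single bond as well. N7-O6 stands single on both sides as drawn. C2 carries the methoxy group, C5 carries the methyl group, and the product holds a five-membered ring of O6, N7, C9, C5 and C2. The step drawn here, read from left to right, is a 1,3-dipolar cycloaddition of a nitrone to an alkene. The saddle point between the two sides is the endo one, with methyl as the reference group.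

Let us ask it plainly. How high does that saddle point stand above the two molecules? What happens to its height when we change the kind of energy we count, or the level of theory that computes it? Both choices have to be named alongside any number.

Energies are given in electronic energy at ωB97M-V/def2-TZVP//B3LYP-D3(BJ)/def2-SVP in the gas phase and a barrier is counted from the separated molecules, unless something else is named. With that convention the step faces a barrier that comes to 11.9 kcal/mol above the separated molecules, in electronic energy at ωB97M-V/def2-TZVP//B3LYP-D3(BJ)/def2-SVP in the gas phase.

Now walk through the kinds of energy, beginning from that bare electronic value. Zero-point energy is the first thing to bring in, and the step then faces a barrier that comes to 13.0 kcal/mol above the separated molecules, in electronic energy with zero-point energy at ωB97M-V/def2-TZVP//B3LYP-D3(BJ)/def2-SVP in the gas phase. At B3LYP-D3(BJ)/def2-SVP in the gas phase, electronic energy with zero-point energy in place of electronic energy raises the barrier, counted from the separated molecules, by 1.1 kcal/mol.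

The enthalpy of activation is the difference in enthalpy between the saddle point and the separated molecules. The step has a barrier that comes to 12.5 kcal/mol above the separated molecules, in enthalpy at ωB97M-V/def2-TZVP//B3LYP-D3(BJ)/def2-SVP in the gas phase. At B3LYP-D3(BJ)/def2-SVP in the gas phase, enthalpy in place of electronic energy moves the barrier, counted from the separated molecules, by 0.6 kcal/mol: the two values count as about the same.

Free energy is the next kind. In its harmonic form the step shows a barrier that comes to 25.7 kcal/mol above the separated molecules, in free energy (harmonic, 1 atm) at ωB97M-V/def2-TZVP//B3LYP-D3(BJ)/def2-SVP in the gas phase. At B3LYP-D3(BJ)/def2-SVP in the gas phase, free energy (harmonic, 1 atm) in place of electronic energy raises the barrier, counted from the separated molecules, by 13.8 kcal/mol. Two further choices remain, the low modes and the standard state. With the low modes after Grimme, the step shows a barrier that comes to 26.0 kcal/mol above the separated molecules, in free energy (low modes after Grimme, 1 atm) at ωB97M-V/def2-TZVP//B3LYP-D3(BJ)/def2-SVP in the gas phase. At B3LYP-D3(BJ)/def2-SVP in the gas phase, free energy (low modes after Grimme, 1 atm) in place of electronic energy raises the barrier, counted from the separated molecules, by 14.1 kcal/mol. Moving the standard state, the harmonic form shows a barrier that comes to 23.8 kcal/mol above the separated molecules, in free energy (harmonic, 1 M) at ωB97M-V/def2-TZVP//B3LYP-D3(BJ)/def2-SVP in the gas phase. At B3LYP-D3(BJ)/def2-SVP in the gas phase, free energy (harmonic, 1 M) in place of electronic energy raises the barrier, counted from the separated molecules, by 11.9 kcal/mol. With both choices made, the step shows a barrier that comes to 24.2 kcal/mol above the separated molecules, in free energy (low modes after Grimme, 1 M) at ωB97M-V/def2-TZVP//B3LYP-D3(BJ)/def2-SVP in the gas phase. At B3LYP-D3(BJ)/def2-SVP in the gas phase, free energy (low modes after Grimme, 1 M) in place of electronic energy raises the barrier, counted from the separated molecules, by 12.3 kcal/mol.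

That was one set of structures seen through several kinds of energy. Next comes the other axis: keep the structures fixed and change only the method that evaluates them. With the saddle point and the minima on both sides kept as optimised at B3LYP-D3(BJ)/def2-SVP, the barrier in electronic energy above the separated molecules in the gas phase comes to 6.5 kcal/mol at B3LYP-D3(BJ)/def2-SVP, 6.9 kcal/mol at B3LYP-D3(BJ)/6-31G(d), 5.6 kcal/mol at PBE0-D3(BJ)/def2-SVP, 11.6 kcal/mol at ωB97X-D/6-311+G(d,p) and 11.9 kcal/mol at ωB97M-V/def2-TZVP.

Set against the geometry's own level, in electronic energy in the gas phase, the change from B3LYP-D3(BJ)/def2-SVP to B3LYP-D3(BJ)/6-31G(d)//B3LYP-D3(BJ)/def2-SVP moves the barrier, counted from the separated molecules, by 0.4 kcal/mol: the two values count as about the same. Turning to the next level, in electronic energy in the gas phase, the change from B3LYP-D3(BJ)/def2-SVP to PBE0-D3(BJ)/def2-SVP//B3LYP-D3(BJ)/def2-SVP moves the barrier, counted from the separated molecules, by 0.9 kcal/mol: the two values count as about the same. And for the last of them, in electronic energy in the gas phase, the change from B3LYP-D3(BJ)/def2-SVP to ωB97X-D/6-311+G(d,p)//B3LYP-D3(BJ)/def2-SVP raises the barrier, counted from the separated molecules, by 5.1 kcal/mol.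

Finally, the ring itself. The path shows a -26.7 kcal/mol reaction energy between the minima at the two ends of the path, in electronic energy at B3LYP-D3(BJ)/def2-SVP in the gas phase. The step shows a -33.2 kcal/mol reaction energy between the minima at the two ends of the path, in electronic energy at ωB97M-V/def2-TZVP//B3LYP-D3(BJ)/def2-SVP in the gas phase.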